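Look at the two bridgehead carbons of the bicycle in `C[C@:9]12C[C@@H](CC#N)[C@H:5]([N:3]=[N:2]1)[N:8]=[N:4]2>>C[C:9]1=[N:2][N:3]=[CH:5][C@H](CC#N)C1.[N:8]#[N:4]`. C9 carries a methyl group and C5 a hydrogen. Next to C9 stands a ring methylene; next to C5 stands a ring carbon that bears a cyanomethyl group. Those two carbons form one bridge. The other two bridges are pairs of doubly bonded nitrogens, N2 with N3 and N4 with N8, and each bridgehead is bonded to one nitrogen of each pair.

Which bonds change? C9-N4 and N8-C5 break, and the N4-N8 pair leaves as dinitrogen, `N#N`. C9-N2 and C5-N3 each rise to a double bond, and N3-N2 drops to a single bond. The organic product `CC1=NN=C[C@H](CC#N)C1` is a six-membered ring.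

The step drawn here, read from left to right, is a retro-Diels-Alder loss of dinitrogen from the bicyclic adduct of an azine and an alkene.

How high is the barrier of this step? From which point is it counted, and what happens to the number on a change of level of theory or of medium?

The height needs a convention: unless something else is named, an energy here is an electronic energy at ωB97M-V/def2-TZVP on geometries from B3LYP-D3(BJ)/def2-SVP in the gas phase, and a barrier is counted from the reactant at its lowest located minimum. The calculation arrives at a 12.9 kcal/mol barrier in electronic energy above the reactant at its lowest located minimum at ωB97M-V/def2-TZVP//B3LYP-D3(BJ)/def2-SVP in the gas phase.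

Is there another point to count from? A barrier can also start at the end of the path itself. The count from that end comes out as a 12.9 kcal/mol barrier in electronic energy above the minimum at the reactant end of the path at ωB97M-V/def2-TZVP//B3LYP-D3(BJ)/def2-SVP in the gas phase.

What of the level of theory? Here the geometries stay fixed and the energies are evaluated anew. On the geometries optimised at B3LYP-D3(BJ)/def2-SVP, the saddle point's and those of the minima on both sides, the barrier in electronic energy above the reactant at its lowest located minimum in the gas phase comes to 9.8 kcal/mol at B3LYP-D3(BJ)/def2-SVP, 12.5 kcal/mol at M06-2X/6-31G(d), 11.6 kcal/mol at M06-2X/def2-TZVP and 12.9 kcal/mol at ωB97M-V/def2-TZVP.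

How far does each of the two other functional settings stand from the geometries' own level? In electronic energy in the gas phase, the change from B3LYP-D3(BJ)/def2-SVP to M06-2X/6-31G(d)//B3LYP-D3(BJ)/def2-SVP raises the barrier, counted from the reactant at its lowest located minimum, by 2.7 kcal/mol. For the second pairing, in electronic energy in the gas phase, the change from B3LYP-D3(BJ)/def2-SVP to M06-2X/def2-TZVP//B3LYP-D3(BJ)/def2-SVP raises the barrier, counted from the reactant at its lowest located minimum, by 1.8 kcal/mol.

The last question is the medium, put with two continuum models and two solvents. Going from the gas phase to a conductor-like polarizable continuum model of acetonitrile at B3LYP-D3(BJ)/def2-SVP, in electronic energy, moves the barrier, counted from the reactant at its lowest located minimum, by 0.2 kcal/mol, which counts as about the same. In the same solvent, going from the gas phase to the SMD (solvation model based on density) continuum model of acetonitrile at B3LYP-D3(BJ)/def2-SVP, in electronic energy, moves the barrier, counted from the reactant at its lowest located minimum, by 0.2 kcal/mol, which counts as about the same. Turning to the other solvent, going from the gas phase to a conductor-like polarizable continuum model of toluene at B3LYP-D3(BJ)/def2-SVP, in electronic energy, moves the barrier, counted from the reactant at its lowest located minimum, by 0.0 kcal/mol, which counts as about the same. There too, going from the gas phase to the SMD (solvation model based on density) continuum model of toluene at B3LYP-D3(BJ)/def2-SVP, in electronic energy, moves the barrier, counted from the reactant at its lowest located minimum, by 0.1 kcal/mol, which counts as about the same.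

Where does the step lead?

The step has a reaction energy of -37.7 kcal/mol in electronic energy between the minima at the two ends of the path at ωB97M-V/def2-TZVP//B3LYP-D3(BJ)/def2-SVP in the gas phase.

The calculation also finds a reaction energy of -35.5 kcal/mol in electronic energy between the minima at the two ends of the path at B3LYP-D3(BJ)/def2-SVP in the gas phase.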